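The bonds to make and break in `CCC/[C:7]([C:9](C)=[O:5])=[C:3](\C)[CH3:4]>>CCC/[C:7](=[C:9](\C)[OH:5])[C:3](C)=[CH2:4]` are these: H4-O5 forms and H4-C4 breaks. The step drawn here, read from left to right, is a [1,5] sigmatropic shift of hydrogen from a methyl group, cis to the carbonyl group, to the oxygen of an enone or enal, giving a dienol.

On the left stands an open-chain ketone: O5 is the carbonyl oxygen on C9, and C3 and C7 are the two alkene carbons next to the carbonyl. Read along the bonds of this molecule, H4, C4, C3, C7, C9 and O5 make one unbranched path with a hydrogen at one end and the oxygen at the other. H4 is one of the three hydrogens of the methyl carbon C4. On the right stands an open-chain dienol, in which O5 and H4 make a hydroxyl group on C9 and C4 is a terminal methylene carbon with two hydrogens. C4-C3 rises to a double bond. C7-C9 rises to a double bond as well. C3-C7 drops to a single bond. C9-O5 drops to a single bond, and the carbonyl oxygen becomes the hydroxyl oxygen. C3 carries a second methyl group, drawn cis to the propyl chain on C7. A methyl group sits on C9, and on the product side it stands cis to that propyl chain, which places the hydroxyl group cis to C3 across C7-C9.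

Geometries, harmonic frequencies and energies are all computed at B3LYP-D3(BJ)/def2-SVP in the gas phase; throughout this class one molecule becomes another; for both reaction energies the reactant side's energy is taken off the product side's: a difference between the reactant and the product, each at its lowest located minimum. This step's reaction energy: 10.8 kcal/mol in electronic energy, 11.3 kcal/mol with zero-point energy; the correction is +0.5 kcal/mol. Zero-point energy is what vibrations hold even at absolute zero; the number of molecules stays the same, so no free motion is traded for vibration: the correction comes from vibrations that have grown stiffer or softer. Over 14,077 computed steps of every class in which one molecule becomes another (up to 26 non-hydrogen atoms), the corrections have their median at 0.0 kcal/mol; -0.9 kcal/mol to +1.8 kcal/mol holds four in five; for any such step of a class not counted here the electronic reaction energy stands as the estimate; margin 1.8 kcal/mol. +0.8 kcal/mol is the median correction of 153 counted steps of this one class; four in five of them lie from +0.5 kcal/mol to +1.0 kcal/mol; this step's own correction lies at the lower end of that range. For a further step of the class: add 0.8 kcal/mol to its electronic reaction energy to obtain the one with zero-point energy; margin 0.3 kcal/mol, that range's farthest reach from its median; what the margin covers is the correction's spread, not the error of a reaction energy. Worked on this step, the rule by the count of molecules keeps 10.8 kcal/mol; computed: 11.3 kcal/mol; 0.5 kcal/mol apart, inside the count's margin of 1.8 kcal/mol. The class's rule yields 10.8 kcal/mol plus 0.8 kcal/mol, that is 11.6 kcal/mol, and leaves 0.3 kcal/mol to the computed 11.3 kcal/mol: inside the class's margin of 0.3 kcal/mol; on this step the class's rule is the closer of the two.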